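Start with the groups beside the moving bond. Take `c1(c(c[cH:4][c:8]([NH:6][C:7]([C@:2]([NH2:5])(C)CS(=O)(=O)c2ccc(F)cc2)=[O:1])c1)C#N)C(F)(F)F`, case A. Its carbonyl carbon C7 holds O1 and C2, and C2 bears a methyl group, the amino nitrogen N5 and a methylene leading through a sulfonyl group to a fluorophenyl ring. Its amide nitrogen N6 holds H6 and C8, a benzene ring carbon. Now take `c1cc(CN2c3ccccc3[O:14][C@@H:13](C2)[C:15]([NH:10][c:9]2c(F)ccc[n:12]2)=[O:16])ccc1-n1nccc1`, case B. Its carbonyl carbon C15 holds O16 and C13, a ring carbon bonded to the ring oxygen O14. Its amide nitrogen N10 holds H10 and C9, a pyridine carbon beside the ring nitrogen N12 and a carbon bearing fluorine.

What is alike at the moving part? In each the step is a rotation about the bond from carbon to nitrogen of an N-aryl amide. Each nitrogen carries a hydrogen and an aromatic ring. What differs there? Case A offers N5 on the carbon beside the carbonyl and a benzene ring, case B the ring oxygen O14 and a pyridine ring. Both geometries and energies rest on OrbMol v2 (a neural network potential). Begin with case A. In the starting form C8 of case A stands on the side of O1, and in the final form H6 does. In the starting form the dihedral angle O1-C7-N6-H6 of case A is about 175°, at the top of the barrier 102°, in the final form about 5°. The dihedral angle O1-C7-N6-C8 of case A moves from about 5° through -119° at the top of the barrier to about 165°. At the top of the barrier C8 and H6 of case A straddle the carbonyl plane and lean away from O1. What happens to the bond itself? C7-N6 of case A is 1.36 Å in the starting form, 1.43 Å at the top of the barrier and 1.36 Å in the final form. At the top of the barrier the angle sum at N6 of case A comes to about 345°; it is 359° in the starting form and 357° in the final form. In the starting form C7-C2 of case A is 1.54 Å, at the top of the barrier 1.55 Å, in the final form 1.54 Å. Where does H6 go? At the top of the barrier H6···N5 of case A comes to 2.9 Å; it is 2.1 Å in the starting form and 3.9 Å in the final form. What does the aromatic ring do? A turn about N6-C8 of case A comes with the motion. At the top of the barrier the twist about N6-C8 (zero when flat) of case A comes to about 40°; it is about 15° in the starting form and about 70° in the final form.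

What does the climb cost? Gas-phase electronic energy is meant, measured from the starting minimum. You pay a 19.2 kcal/mol barrier for case A. Each barrier comes from one starting conformer only. The same calculation gives 8.6 kcal/mol for the reverse step of case A. The second minimum of case A sits 10.6 kcal/mol above the first. OrbMol v2 mimics ωB97M-V with def2-TZVPD.

Now read case B. In the starting form C9 of case B stands on the side of O16, and in the final form H10 does. The dihedral angle O16-C15-N10-H10 of case B goes from about 170° in the starting form to 131° at the top of the barrier and to about 15° in the final form. At the top of the barrier the dihedral angle O16-C15-N10-C9 of case B comes to -97°; it is about 5° in the starting form and about -150° in the final form. At the top of the barrier C9 and H10 of case B straddle the carbonyl plane and lean away from O16. C15-N10 of case B reads 1.44 Å at the top of the barrier, against 1.37 Å in the starting form and 1.37 Å in the final form. At the top of the barrier the angle sum at N10 of case B comes to about 340°; it is 358° in the starting form and 358° in the final form. C15-O16 of case B moves from 1.21 Å through 1.19 Å at the top of the barrier to 1.21 Å. At the top of the barrier C15-C13 of case B comes to 1.53 Å; it is 1.54 Å in the starting form and 1.53 Å in the final form. And the hydrogen? In the starting form the distance H10···O14 of case B is 2.2 Å, at the top of the barrier 2.7 Å, in the final form 3.8 Å. And the pyridine ring? The group joined through N10-C9 of case B turns as well. At the top of the barrier the tilt about N10-C9, counted from flat, of case B comes to about 15°; it is about 40° in the starting form and about 35° in the final form. Here you reach a saddle point 12.4 kcal/mol above the start for case B. You then read off 8.6 kcal/mol for the reverse step of case B. The end of case B lies 3.8 kcal/mol above the start. Each molecule has a single computed transition state here, and others may exist. Which barrier stands taller? The barrier of case A is 6.8 kcal/mol higher than that of case B. Look back at the drawings: the amino group beside one carbonyl, the ring oxygen beside the other. These are different molecules, so a gap in barrier need not come from the axis alone.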